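`C[C:4](=[O:6])[C:1](C(F)F)=[C:9]=[O:5].C[C:10]#[CH:7]>>C[c:4]1[o:6][c:10](C)[cH:7][c:9](=[O:5])[c:1]1C(F)F`

`COC[C:1](=[C:9]=[O:5])[C:4](C)=[O:6].C[C:10]#[CH:7]>>COC[c:1]1[c:9](=[O:5])[cH:7][c:10](C)[o:6][c:4]1C`

The two reactions shown share their class: either one, taken from left to right as drawn, is a [4+2] cycloaddition of an alpha-oxoketene with an alkyne to a 4H-pyran-4-one.

The difluoromethyl member and the methoxymethyl member take the same alkyne on the left-hand side, with a methyl group on C10 and a hydrogen on C7. In both, the second molecule on that side is an alpha-oxoketene: C1 is doubly bonded to C9, C9 is doubly bonded to O5, and C1 also carries the carbonyl carbon C4, which bears a methyl group and the oxygen O6. The right-hand side of each reaction is one molecule, a six-membered ring with one oxygen in it and a carbonyl group on one ring carbon. Its ring runs from O6 through C10, C7, C9, C1 and C4 back to O6. Two bonds are new on the right-hand side: O6-C10 and C9-C7. No bond is gone. O6-C4 drops to a single bond, and C1-C9 drops to a single bond. C4-C1 rises to a double bond. C10-C7 is triple on the left-hand side and double on the right-hand side. The one group that is changed sits on C1, an atom whose bonds change, on both sides: a difluoromethyl group in the difluoromethyl member, a methoxymethyl group in the methoxymethyl member. On the right-hand side, C1 is the ring carbon between C4 and C9.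

For both members the reaction energy is taken between the separate, relaxed molecules of the two sides, right-hand side less left-hand side; a difference of 1.0 kcal/mol or less is too close to call; above that, the lower reaction energy is the more negative or less positive one; the reaction energies compared are electronic ones, for the gas phase; reactants and products keep the structures optimised at B3LYP-D3(BJ)/def2-SVP, at whichever level their energy is computed.

At B3LYP/def2-SVP the difluoromethyl member shows a reaction energy of -60.7 kcal/mol, the methoxymethyl member one of -58.8 kcal/mol: a difference of 1.9 kcal/mol, and the difluoromethyl member lies lower.

For the reaction energy at B3LYP-D3(BJ)/def2-SVP the calculation returns -66.6 kcal/mol for the difluoromethyl member and -64.9 kcal/mol for the methoxymethyl member; the two differ by 1.7 kcal/mol, with the difluoromethyl member the lower.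

On paper, the methoxymethyl member's reaction forwards and the difluoromethyl member's backwards add up to an exchange, whose energy is the methoxymethyl member's reaction energy less the difluoromethyl member's.

Between B3LYP/def2-SVP and B3LYP-D3(BJ)/def2-SVP the shifts in reaction energy are -5.9 kcal/mol for the difluoromethyl member, -6.1 kcal/mol for the methoxymethyl member; that takes the difference from +1.9 kcal/mol to +1.7 kcal/mol: a change of 0.2 kcal/mol.

For this class the count runs over 335 pairs, which draw on 231 reactions: the median shift of a reaction energy is 6.0 kcal/mol in size, the median change of a difference 0.3 kcal/mol; eight in ten differences change by 0.9 kcal/mol or less; ranking is possible at B3LYP/def2-SVP for 229 pairs: at B3LYP-D3(BJ)/def2-SVP the ranking comes out the same in 213, opposite in none, too close to call in 16; this pair was itself counted for the class.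

Looking ahead to the next pair of this class, no correction is applied: the difference at B3LYP/def2-SVP is taken over at B3LYP-D3(BJ)/def2-SVP, and eight times out of ten that misses by 0.9 kcal/mol or less; the lower member stays the lower in 213 of 229 pairs that can be ranked; a difference changes by 0.3 kcal/mol in the median, a reaction energy on its own shifts by 6.0 kcal/mol: at least twice as much; what is measured is the change of level, not the error of either level.

This pair's own difference changes by 0.2 kcal/mol between the two settings, within the rule's 0.9 kcal/mol; at B3LYP/def2-SVP as at B3LYP-D3(BJ)/def2-SVP, the lower reaction energy belongs to the difluoromethyl member.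

How often such an estimate holds was counted on some computed cases of the class; for further cases it may hold less often.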